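Start with what sits on the reacting atoms of the two partners, `Fc1ccccc1[C:5]#[N+:8][S-:6]` and `[CH2:9]=[CH:1]OC(C)=O`. In the first partner, C5 carries a fluorophenyl ring and is triple-bonded to N8, which bears the formal plus charge. S6 hangs on N8 as the chain end and bears the formal minus charge. In the second partner, C1 carries the acetate oxygen and is double-bonded to C9, a methylene end. The reaction as drawn is `Fc1ccccc1[C:5]#[N+:8][S-:6].CC(=O)O[CH:1]=[CH2:9]>>CC(=O)O[C@H:1]1[C:5](c2ccccc2F)=[N:8][S:6][CH2:9]1`.

As drawn, from left to right, this step is a 1,3-dipolar cycloaddition of a nitrile sulfide to an alkene.

In the drawing, C5-C1 forms and S6-C9 forms, C5-N8 drops to a double bond, and C1-C9 drops to a single bond. The product, `CC(=O)O[C@@H]1CSN=C1c1ccccc1F`, holds a five-membered ring.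

The forecaster reasoned that a reactive and short-lived dipole should keep the intrinsic barrier down. It reasoned that conjugation with the aryl ring should stabilise the dipole and push the barrier up slightly. The forecaster judged the acetoxy group weakly activating for this polarity. The forecaster expected a strongly exothermic step, since the high-energy dipole and one alkene pi bond would give way to two new sigma bonds. It reasoned that a sulfur-carbon bond would be weaker than a carbon-carbon bond, and that this would trim the gain.

To put numbers on the step, the level is ωB97M-V/def2-TZVP//B3LYP-D3(BJ)/def2-SVP in the gas phase and the energies are given in electronic energy, unless something else is named; a barrier is counted from the separated molecules. The calculation finds a barrier in electronic energy above the separated molecules at ωB97M-V/def2-TZVP//B3LYP-D3(BJ)/def2-SVP in the gas phase that comes to 9.9 kcal/mol. The blind forecast of 16.0 kcal/mol for the barrier in electronic energy above the separated molecules at ωB97M-V/def2-TZVP//B3LYP-D3(BJ)/def2-SVP in the gas phase was 6.1 kcal/mol too high.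

The same saddle point also has a barrier in electronic energy above the complex of the two partners at ωB97M-V/def2-TZVP//B3LYP-D3(BJ)/def2-SVP in the gas phase that comes to 17.5 kcal/mol. The distance between the two starting points comes next. Counted from the complex of the two partners the barrier in electronic energy at B3LYP-D3(BJ)/def2-SVP in the gas phase is 10.2 kcal/mol higher than counted from the separated molecules. Keep basis-set superposition in mind: with a double-zeta basis, partners that sit close use each other's basis functions, so the complex and the saddle point both come out a few kcal/mol too low relative to the separated molecules.

Now keep the geometries as they are and put other methods on them. The barrier in electronic energy above the separated molecules in the gas phase, always with the saddle point and the minima on both sides as optimised at B3LYP-D3(BJ)/def2-SVP, comes to 5.8 kcal/mol at B3LYP-D3(BJ)/def2-SVP, 12.3 kcal/mol at M06-2X/def2-TZVP, 12.8 kcal/mol at ωB97X-D/def2-TZVP and 9.9 kcal/mol at ωB97M-V/def2-TZVP. Taking the shifts one at a time, set against B3LYP-D3(BJ)/def2-SVP, M06-2X/def2-TZVP//B3LYP-D3(BJ)/def2-SVP raises the barrier, counted from the separated molecules, by 6.5 kcal/mol, both in electronic energy in the gas phase. Likewise, set against B3LYP-D3(BJ)/def2-SVP, ωB97X-D/def2-TZVP//B3LYP-D3(BJ)/def2-SVP raises the barrier, counted from the separated molecules, by 7.0 kcal/mol, both in electronic energy in the gas phase.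

Solvent comes last, and here the count stays with the geometry's own method. Going from the gas phase to a conductor-like polarizable continuum model of acetonitrile at B3LYP-D3(BJ)/def2-SVP, in electronic energy, raises the barrier, counted from the separated molecules, by 2.1 kcal/mol, and going from the gas phase to the SMD (solvation model based on density) continuum model of acetonitrile at B3LYP-D3(BJ)/def2-SVP, in electronic energy, raises the barrier, counted from the separated molecules, by 2.1 kcal/mol. Next to that, going from the gas phase to a conductor-like polarizable continuum model of toluene at B3LYP-D3(BJ)/def2-SVP, in electronic energy, raises the barrier, counted from the separated molecules, by 1.1 kcal/mol, and going from the gas phase to the SMD (solvation model based on density) continuum model of toluene at B3LYP-D3(BJ)/def2-SVP, in electronic energy, raises the barrier, counted from the separated molecules, by 2.0 kcal/mol.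

The last question is where the step leads. The path ends with a reaction energy in electronic energy between the minima at the two ends of the path at ωB97M-V/def2-TZVP//B3LYP-D3(BJ)/def2-SVP in the gas phase that comes to -41.7 kcal/mol. The same path shows a reaction energy in electronic energy between the minima at the two ends of the path at B3LYP-D3(BJ)/def2-SVP in the gas phase that comes to -30.7 kcal/mol. The step also has a reaction energy in electronic energy between the separate, relaxed molecules of the two sides at ωB97M-V/def2-TZVP//B3LYP-D3(BJ)/def2-SVP in the gas phase that comes to -52.0 kcal/mol. The blind forecast of -40.0 kcal/mol for the reaction energy in electronic energy between the separate, relaxed molecules of the two sides at ωB97M-V/def2-TZVP//B3LYP-D3(BJ)/def2-SVP in the gas phase was 12.0 kcal/mol too high.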